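`Fc1ccccc1/[N:7]=[CH:8]/[O:3][c:5]1ccccc1`

What has to be made and broken here, C5-N7 and C5-O3, you can read straight from the reaction as drawn: `Fc1ccccc1/[N:7]=[CH:8]/[O:3][c:5]1ccccc1>>Fc1ccccc1[N:7]([CH:8]=[O:3])[c:5]1ccccc1`. The step drawn here, read from left to right, is a Chapman rearrangement.

So what are you looking at on the left? One molecule, an imidate. Start at O3: it has two neighbours, C5 and C8, and both of those bonds are single. C5 is a carbon of a phenyl ring that carries no substituent. C8 carries one hydrogen and a double bond to N7. N7 has one further neighbour, a carbon of a second six-membered ring, and that ring carries a fluorine on the carbon right next to the one bonded to N7. Read along the chain between the two rings and you meet C5, O3, C8 and N7, in that order.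

What must happen at these four atoms? C5-N7 forms and C5-O3 breaks, and the phenyl ring that is bonded to O3 on the left is bonded to N7 on the right. In the same step, O3-C8 rises to a double bond and C8-N7 drops to a single bond. And what stays as drawn? The fluorine, the hydrogen on C8, both rings and the bond from N7 to the fluorinated ring are the same on both sides.

What is new on the right? A formamide: O3 is now a carbonyl oxygen with C8 as its one neighbour, and N7 bears three single bonds, to C8 and to the two rings.

B3LYP-D3(BJ)/def2-SVP for energies, geometries and harmonic frequencies alike, an ideal gas at 298.15 K and 1 atm; in this class one molecule passes through the saddle point, and barriers count from the reactant at its lowest located minimum. A Gibbs free energy of activation adds to the electronic barrier the changes in zero-point energy, thermal enthalpy and, times minus the temperature, entropy. 43.1 kcal/mol in electronic energy, 42.6 kcal/mol in free energy: a correction of -0.5 kcal/mol. Over 127 counted reactions of the class: a median of -1.0 kcal/mol, -1.7 kcal/mol to -0.5 kcal/mol for four in five; here it lies at the upper end of that range. What to try on a further reaction of the class: take off 1.0 kcal/mol, allow a margin of 0.7 kcal/mol; at least four cases in five stayed inside that. Here: 43.1 kcal/mol less 1.0 kcal/mol leaves 42.1 kcal/mol, against 42.6 kcal/mol computed: 0.5 kcal/mol apart, inside the margin.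

How often such an estimate holds was counted on some computed cases of the class; for further cases it may hold less often.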